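Start at the reactant end of the path and read the drawing the way you read any scheme on a colleague's desk: `O=[N+]([O-])c1cccc(-c2ccc[c:1]([N+:3]#[C-:4])c2)c1>>O=[N+]([O-])c1cccc(-c2ccc[c:1]([C:4]#[N:3])c2)c1`.

The step drawn here, read from left to right, is a rearrangement of an isocyanide to a nitrile.

On the left stand two benzene rings joined by a single carbon-carbon bond. One ring carries a nitro group, the other carries the group that reacts, and each group stands meta to the link between the rings. The ring carbon C1 holds N3, and N3 holds the terminal carbon C4, with a plus charge drawn on N3 and a minus charge on C4. So the ring is bonded through nitrogen, and the carbon is the outer atom. On the right the same three atoms are arranged differently: C1 holds C4, N3 is the outer atom, and the two formal charges are gone. The nitro group and its ring are the same on both sides. Two bond changes are on the list: C1-C4 forms and C1-N3 breaks. C4 and N3 stay joined to each other, with a triple bond drawn between them on both sides.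

That leaves a short list of questions for anyone planning around this step. Where on the path does the transition state lie? Do C1-C4 and C1-N3 change together or one after the other? How high is the top of the climb, and where does the product end stand in energy?

Two conventions hold for everything that comes next. Energies are given in electronic energy at B3LYP-D3(BJ)/def2-SVP in the gas phase, unless something else is named, and a barrier is counted from the minimum at the reactant end of the path. The bond orders are of Wiberg's kind, in the IAO basis.

Now walk along the path, keeping an eye on the ring carbon and its two partners. Take a stop on the climb and read off the distance from C1 to each partner, with its bond order. 23% into the stretch of the path in which the bonds change, the electronic energy at B3LYP-D3(BJ)/def2-SVP in the gas phase stands at 30.3 kcal/mol above the minimum at the reactant end of the path; C1-C4 is 2.05 Å long (bond order 0.17), C1-N3 is 1.48 Å long (0.87).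

Now the matter of timing, read from the two bonds at the ring carbon. Along the path the bonds change in one stage. C1-C4 is half changed at 54% of the stretch of the path in which the bonds change, and C1-N3 is half changed at 57% of that stretch.

Next, the summit of the climb. The transition state comes at 63% of that stretch, and judged by how far the bond changes have come, the transition state is late. Getting there costs a barrier in electronic energy above the minimum at the reactant end of the path at B3LYP-D3(BJ)/def2-SVP in the gas phase that comes to 42.2 kcal/mol. Next to that figure comes a barrier in electronic energy above the minimum at the reactant end of the path at ωB97M-V/def2-TZVP//B3LYP-D3(BJ)/def2-SVP in the gas phase that comes to 37.1 kcal/mol.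

Beyond the top, go back to the ring carbon and read the same two distances and bond orders once more. 97% into the stretch of the path in which the bonds change, the electronic energy at B3LYP-D3(BJ)/def2-SVP in the gas phase stands at 22.2 kcal/mol above the minimum at the reactant end of the path; C1-C4 is 1.49 Å long (bond order 0.99), C1-N3 is 2.20 Å long (0.06). The point at 97% of that stretch is not the path's end: its energy stands 41.3 kcal/mol above the minimum at the product end of the path. The step has a -19.1 kcal/mol reaction energy in electronic energy between the minima at the two ends of the path at B3LYP-D3(BJ)/def2-SVP in the gas phase.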